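Start with what the drawing shows. In `C/[CH:1]=[CH:2]/[CH2:7][O:3]/[CH:8]=[CH:5]\C#N` the oxygen O3 ties an allyl piece, C1, C2 and C7, to a vinyl piece, C8 and C5. A methyl group sits on C1, at the open end of the allyl piece, and a cyano group sits on C5, at the open end of the vinyl piece. To reach `C[C@H:1]([CH:2]=[CH2:7])[C@H:5](C#N)[CH:8]=[O:3]`, C5-C1 forms and O3-C7 breaks. C8-O3 rises to a double bond and becomes the aldehyde, C7-C2 rises to a double bond and becomes the vinyl group, while C5-C8 drops to a single bond and C2-C1 drops to a single bond. The reacting atoms form a ring of six atoms at the transition state, and its shape is a boat.

What would one expect from this alone? The forecaster reasoned that the boat should cost extra over a chair. It thought that the cyano group on C5 should ease the climb somewhat, and that the methyl group on C1 should change it only slightly. For the reaction energy, the forecaster argued that the new carbonyl bond should pull the step down. It expected the cyano group, conjugated with the enol ether in the starting material, to trim that driving force, and it expected the trade of an internal alkene for a terminal one to do the same.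

Now to the energies, with one convention up front: energies are given in electronic energy at ωB97M-V/def2-TZVP//B3LYP-D3(BJ)/def2-SVP in the gas phase, unless something else is named, and a barrier is counted from the reactant at its lowest located minimum. For the boat saddle point the calculation finds a 34.6 kcal/mol barrier in electronic energy above the reactant at its lowest located minimum at ωB97M-V/def2-TZVP//B3LYP-D3(BJ)/def2-SVP in the gas phase. On the height of the climb, the blind forecast of 30.0 kcal/mol for the barrier in electronic energy above the reactant at its lowest located minimum at ωB97M-V/def2-TZVP//B3LYP-D3(BJ)/def2-SVP in the gas phase was 4.6 kcal/mol too low. A second starting point is on offer as well. There the step shows a 34.6 kcal/mol barrier in electronic energy above the minimum at the reactant end of the path at ωB97M-V/def2-TZVP//B3LYP-D3(BJ)/def2-SVP in the gas phase.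

The same climb can be quoted in other kinds of energy. With the vibrations at their lowest level included, going from electronic energy to electronic energy with zero-point energy at B3LYP-D3(BJ)/def2-SVP in the gas phase lowers the barrier, counted from the reactant at its lowest located minimum, by 2.3 kcal/mol. One kind further, going from electronic energy to enthalpy at B3LYP-D3(BJ)/def2-SVP in the gas phase lowers the barrier, counted from the reactant at its lowest located minimum, by 2.4 kcal/mol. The harmonic free energy comes out as a 33.0 kcal/mol barrier in free energy (harmonic, 1 atm) above the reactant at its lowest located minimum at ωB97M-V/def2-TZVP//B3LYP-D3(BJ)/def2-SVP in the gas phase. With the soft vibrations treated separately, the result is a 32.7 kcal/mol barrier in free energy (low modes after Grimme, 1 atm) above the reactant at its lowest located minimum at ωB97M-V/def2-TZVP//B3LYP-D3(BJ)/def2-SVP in the gas phase. The standard state of a free energy for dissolved species is a fixed concentration of one mole per litre in place of a fixed gas pressure. Quoted that way, the step has a 32.7 kcal/mol barrier in free energy (low modes after Grimme, 1 M) above the reactant at its lowest located minimum at ωB97M-V/def2-TZVP//B3LYP-D3(BJ)/def2-SVP in the gas phase.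

That leaves the two ends of the step, which differ by a -11.3 kcal/mol reaction energy in electronic energy between the separate, relaxed molecules of the two sides at ωB97M-V/def2-TZVP//B3LYP-D3(BJ)/def2-SVP in the gas phase. The blind forecast of -14.0 kcal/mol for the reaction energy in electronic energy between the separate, relaxed molecules of the two sides at ωB97M-V/def2-TZVP//B3LYP-D3(BJ)/def2-SVP in the gas phase was 2.7 kcal/mol too low.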